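How far along its path does the saddle point of this step lie, and does it go with the others of its class?

Let us begin with what is drawn and look at the reacting atoms one at a time: `C1CC([C:4]#[N+:6][S-:3])C1.FC(F)(F)[C:2]#[CH:7]>>FC(F)(F)[c:2]1[c:4](C2CCC2)[n:6][s:3][cH:7]1`. On the left stands `C1CC([C:4]#[N+:6][S-:3])C1`. Its reacting atoms form a chain that runs C4, N6, S3. C4 carries a cyclobutyl group, attached through one ring carbon, and a triple bond ties C4 to N6. N6 bears the formal plus charge, and S3, at the open end of the chain, bears the formal minus charge and no other group. Beside it stands `FC(F)(F)[C:2]#[CH:7]`, whose two reacting atoms are C2 and C7, joined by a triple bond. C2 carries the trifluoromethyl group, whose carbon holds three fluorine atoms. C7 carries a hydrogen atom and nothing else. On the right stands `FC(F)(F)[c:2]1[c:4](C2CCC2)[n:6][s:3][cH:7]1`.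

As drawn, from left to right, this step is a 1,3-dipolar cycloaddition of a nitrile sulfide to an alkyne.

Now walk round the product and see what has to happen. The product has a five-membered ring, and the formal charges of the left side are gone. Start at C4. C4-C2 forms, joining the carbon with the cyclobutyl group to the carbon with the trifluoromethyl group. At the other end of the chain, S3-C7 forms, joining the sulfur to the carbon with the hydrogen atom. These are the two new bonds, and they close the ring. C4-N6, a triple bond on the left, stands as a ring bond on the right, and C2-C7 is drawn the same way. Nothing breaks outright in the drawing. The bonds inside the cyclobutyl group and the trifluoromethyl group are drawn alike on both sides. Each group also keeps its carbon: the cyclobutyl group stays on C4, the trifluoromethyl group stays on C2 and the hydrogen atom stays on C7. The two carbons that carry the groups are therefore bonded to each other in the ring. N6 and S3 stay bonded to each other as well, and that link becomes part of the ring on the right.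

Counted from the complex of the two partners, the energies are electronic, at B3LYP-D3(BJ)/def2-SVP in the gas phase; how far a bond has come is measured by the share made of its change in Wiberg bond order from end to end of the path. The step has a barrier of 9.9 kcal/mol and a reaction energy of -78.5 kcal/mol. The saddle point has C4-C2 at 2.42 Å (bond order 0.19) and S3-C7 at 2.65 Å (bond order 0.26). On the mean the two forming bonds have come 18% of their way at the saddle point; the 205 steps of its class computed alike show a median of 18%, eight of ten between 16% and 20%: this step lies inside that span. Halved at the median of their reaction energies, -75.4 kcal/mol, these steps show a median of 17% at the saddle points of the more downhill half and of 19% in the other half: in this class the bonds have come less far at the saddle points of the more downhill steps; this step is of the more downhill half. Taken class by class, 87 classes computed alike: the classes' saddle points lie at a median of 27% in the third with the most downhill median reaction energies (-107.9 kcal/mol to -31.5 kcal/mol), 39% in the middle third, 51% in the third at the uphill end (-9.5 kcal/mol to +39.7 kcal/mol); this step's class, at -75.4 kcal/mol, belongs to the first third; for related steps textbooks know this direction, the more downhill the earlier the saddle point, as the Hammond postulate. A next step of this step's class has 2 points to allow for around the class's median: eight of ten or more of its steps keep within that; less far the more downhill that next step is.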